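Study notes, one step. The drawn reaction: `C1[C@H](NC(C1)=O)C(NC[C:3]#[CH:8])=O.C1CCC(CC1)[N:6]=[N+:7]=[N-:5]>>C1CCCCC1[n:6]1[cH:8][c:3](CNC([C@@H]2CCC(=O)N2)=O)[n:5][n:7]1`. On the left stands the substrate, whose alkyne has C8 as the terminal carbon carrying the hydrogen and C3 as the internal carbon. A methylene group joins C3 to an amide nitrogen. The carbonyl carbon of that amide is bonded to the stereocentre of a five-membered ring, and the ring holds a second amide group. Next to it stands the cyclohexyl azide: N6 bears the cyclohexyl ring, N7 is the middle nitrogen with the formal positive charge, and N5 is the terminal nitrogen with the formal negative charge. Two bonds form, C8-N6 and C3-N5, and the product carries a new ring made of C3, C8, N6, N7 and N5.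

The drawing shows a cycloaddition of an azide to a terminal alkyne that gives the 1,4-triazole.

The forecaster had the structures, the changing bonds, the method and the questions, but no number. The forecaster judged the alkyne essentially unactivated, because a methylene group separated it from the amide. It reasoned that nothing would cheapen the bending of azide and alkyne, and that the barrier would be mostly distortion energy. The forecaster thought that both partners would have to bend substantially before orbital overlap paid this back. It expected a small addition to the barrier, because contacts between the partners in the reactant would be partly lost at the saddle point. It thought that the polar amide groups might offset some of that loss. The forecaster mistook N6 for the more electrophilic end, which in an azide is the terminal nitrogen, here N5, and reasoned that the terminal carbon C8 could approach N6 easily. It expected C8-N6 to be the shorter forming bond at the transition state. It expected C3-N5 to be the longer one, because the internal carbon C3 would be harder to bring up to N5.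

For the numbers, values are gas-phase electronic energy, measured from the two partners' complex. The source of both geometries and energies is the neural network potential OrbMol v2. The potential stands in for ωB97M-V with def2-TZVPD. A small network taught on related steps at the potential's target DFT level corrected geometries and energies alike.

How high is the step? The calculation returns an activation barrier of 23.5 kcal/mol. The blind guess of 24.0 kcal/mol for the barrier was 0.5 kcal/mol too high. For the step as a whole there is an energy change of -72.6 kcal/mol from start to end of the path. The start is one located arrangement of the partners, in one conformer, which need not be the lowest.

Next, the bonding at the transition state. GFN2-xTB provided both the charges and the Wiberg bond orders. The two new bonds appear as C8-N6 with a bond order of 0.27 at the transition state and C3-N5 with a bond order of 0.26. The alkyne shows C8-C3 with a bond order of 2.59, and the azide has N6-N7 with a bond order of 1.50 and N7-N5 with a bond order of 2.05.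

Now the geometry. For comparison, the triazole ring has a C8-N6 length of 1.35 Å in the path's last minimum and a C3-N5 distance of 1.36 Å at the end of the path. Against these, the computed structure has a C8-N6 length of 2.13 Å at the saddle point. The forecast of 2.05 Å for C8-N6 was 0.08 Å too short. For the other new bond, the computed structure has C3-N5 measuring 2.16 Å in the transition state. The guess of 2.23 Å for C3-N5 proved 0.07 Å too long.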